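Step as drawn, for later: `CC(C)O[C:2](=[CH2:3])[CH2:9][S@@+:4](C)[CH2-:6]>>CC(C)O[C:2]([CH2:3][CH2:6][S:4]C)=[CH2:9]`. Start with the neighbours of the reacting atoms. C2 carries the isopropoxy group through its oxygen, a double bond to the methylene end C3, and a single bond to the methylene C9. C9 is bonded to S4, which has a formal plus charge and bears a methyl group and C6, a methylene carbon with a formal minus charge. The two charges stand on neighbouring atoms. On the product side both charges are gone, the methyl group is still on S4, and the isopropoxy group is still on C2. Now the bonds across the arrow: C3-C6 forms and C9-S4 breaks. C2-C9 rises to a double bond and C3-C2 drops to a single bond. C6 ends up as a methylene between C3 and S4, and C9 becomes the methylene end on C2.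

As drawn, from left to right, this step is a [2,3]-sigmatropic rearrangement of an allylic sulfonium or ammonium ylide.

The geometries come from B3LYP-D3(BJ)/def2-SVP. The saddle point, where the reacting atoms form a ring of five atoms, and the minima on both sides were optimised there, and each other level below is a single point on those geometries. Open questions for this note: how high is the barrier, how much energy does the whole step release, and how far do those numbers differ from one level to the next?

The setting, unless another is named: electronic energy, B3LYP-D3(BJ)/def2-SVP, the gas phase, with a barrier measured from the reactant at its lowest located minimum. The calculation gives a barrier of 4.8 kcal/mol in electronic energy above the reactant at its lowest located minimum at B3LYP-D3(BJ)/def2-SVP in the gas phase. The step as a whole has a reaction energy that comes to -55.5 kcal/mol in electronic energy between the reactant and the product, each at its lowest located minimum at B3LYP-D3(BJ)/def2-SVP in the gas phase.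

Take B3LYP-D3(BJ)/6-31G(d) next, which swaps the basis set and keeps the rest. That single point brings a barrier of 5.4 kcal/mol in electronic energy above the reactant at its lowest located minimum at B3LYP-D3(BJ)/6-31G(d)//B3LYP-D3(BJ)/def2-SVP in the gas phase. Its figure for the whole step is a reaction energy that comes to -57.9 kcal/mol in electronic energy between the reactant and the product, each at its lowest located minimum at B3LYP-D3(BJ)/6-31G(d)//B3LYP-D3(BJ)/def2-SVP in the gas phase. In electronic energy in the gas phase, the change from B3LYP-D3(BJ)/def2-SVP to B3LYP-D3(BJ)/6-31G(d)//B3LYP-D3(BJ)/def2-SVP moves the barrier, counted from the reactant at its lowest located minimum, by 0.6 kcal/mol: the two values count as about the same.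

Then comes B3LYP/6-31G(d), with the same basis set and the dispersion term left out. The single point there returns a barrier of 5.4 kcal/mol in electronic energy above the reactant at its lowest located minimum at B3LYP/6-31G(d)//B3LYP-D3(BJ)/def2-SVP in the gas phase. For the whole step it returns a reaction energy that comes to -60.6 kcal/mol in electronic energy between the reactant and the product, each at its lowest located minimum at B3LYP/6-31G(d)//B3LYP-D3(BJ)/def2-SVP in the gas phase. In electronic energy in the gas phase, the change from B3LYP-D3(BJ)/def2-SVP to B3LYP/6-31G(d)//B3LYP-D3(BJ)/def2-SVP moves the barrier, counted from the reactant at its lowest located minimum, by 0.6 kcal/mol: the two values count as about the same.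

Now two further levels, back on the basis set of the geometries. The first is PBE0-D3(BJ)/def2-SVP. Its single point yields a barrier of 7.0 kcal/mol in electronic energy above the reactant at its lowest located minimum at PBE0-D3(BJ)/def2-SVP//B3LYP-D3(BJ)/def2-SVP in the gas phase. Across the whole step the same point has a reaction energy that comes to -56.7 kcal/mol in electronic energy between the reactant and the product, each at its lowest located minimum at PBE0-D3(BJ)/def2-SVP//B3LYP-D3(BJ)/def2-SVP in the gas phase. In electronic energy in the gas phase, the change from B3LYP-D3(BJ)/def2-SVP to PBE0-D3(BJ)/def2-SVP//B3LYP-D3(BJ)/def2-SVP raises the barrier, counted from the reactant at its lowest located minimum, by 2.2 kcal/mol.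

The remaining one is ωB97X-D/def2-SVP. Here the saddle point stands at a barrier of 9.0 kcal/mol in electronic energy above the reactant at its lowest located minimum at ωB97X-D/def2-SVP//B3LYP-D3(BJ)/def2-SVP in the gas phase. The whole step comes with a reaction energy that comes to -60.3 kcal/mol in electronic energy between the reactant and the product, each at its lowest located minimum at ωB97X-D/def2-SVP//B3LYP-D3(BJ)/def2-SVP in the gas phase. In electronic energy in the gas phase, the change from B3LYP-D3(BJ)/def2-SVP to ωB97X-D/def2-SVP//B3LYP-D3(BJ)/def2-SVP raises the barrier, counted from the reactant at its lowest located minimum, by 4.2 kcal/mol.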